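`CC[C+]([CH:7]=[CH2:9])[C:4](C(C)(C)C)=[CH2:5]`

A tert-butyl group sits on C4 and an ethyl group on the cationic carbon next to it in the reaction `CC[C+]([CH:7]=[CH2:9])[C:4](C(C)(C)C)=[CH2:5]>>CCC1=[C:4](C(C)(C)C)[CH2:5][CH2:9][CH+:7]1`. The step drawn here, read from left to right, is a 4 pi electrocyclic ring closure of a pentadienyl cation. In the reactant, the formal positive charge stands on an unlabelled carbon that has three substituents and no hydrogen: the ethyl group, a vinyl group and a substituted alkenyl arm. The vinyl group consists of C7, which bears one hydrogen and is bonded to the cationic carbon, and its methylene end C9. The alkenyl arm consists of C4, which is bonded to the cationic carbon and carries the tert-butyl group, and its methylene end C5. The reactant has two carbon-carbon double bonds, C9-C7 and C4-C5, both attached to the same cationic centre. The five carbons C5, C4, the cationic carbon, C7 and C9 make up an open chain with C5 and C9 as its termini. Each terminus bears two hydrogens and no other substituent. The tert-butyl group stands one bond from C5, and the ethyl group stands on the central atom of the chain, two bonds from either terminus. The molecule contains no heteroatom and carries a single positive charge. The two termini are the atoms that join: C9-C5 forms. In the same step, C9-C7 drops to a single bond and C4-C5 drops to a single bond. No bond breaks, and the bonds to the ethyl and tert-butyl groups stay as drawn. The product `CCC1=[C:4](C(C)(C)C)[CH2:5][CH2:9][CH+:7]1` contains a new five-membered carbon ring, in which C5 and C9 are neighbouring methylene groups, a double bond joins C4 to the carbon bearing the ethyl group, and C7 bears one hydrogen and the formal positive charge. Both barriers are electronic energies in the gas phase, counted from the reactant at its lowest located minimum, on geometries from B3LYP-D3(BJ)/def2-SVP. -0.2 kcal/mol: by so much this step's barrier moves from B3LYP/def2-SVP, 5.5 kcal/mol, to B3LYP-D3(BJ)/def2-SVP, 5.3 kcal/mol. For that change the class's median is -1.3 kcal/mol over 188 steps computed alike; eight of ten lie between -2.4 kcal/mol and -0.2 kcal/mol; this step lies at the upper edge of that span. The barrier at B3LYP/def2-SVP with the class's median added came within 1.1 kcal/mol of the barrier at B3LYP-D3(BJ)/def2-SVP in eight of ten or more of these steps: allow for as much on a next step of the class. This step's own sum, 4.2 kcal/mol, misses its barrier at B3LYP-D3(BJ)/def2-SVP by 1.1 kcal/mol: within the allowance; taken as it is, the barrier at B3LYP/def2-SVP misses that at B3LYP-D3(BJ)/def2-SVP by 0.2 kcal/mol; this step is one of the 188 steps counted.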